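Notes to self on the ring contraction `C[C:8]1=[N:3][C:5](=O)[C:4](C)=N1>>C[C:8]1([N:3]=[C:5]=O)N=[C:4]1C`. The forecaster saw the two drawn structures, the list of bonds that change, the level and the medium. It saw no energy, no geometry and no bond order from the calculation.

What the drawing says: `C[C:8]1=[N:3][C:5](=O)[C:4](C)=N1` is a five-membered ring with two nitrogens, a carbonyl group at C5 and a methyl group on each of C8 and C4. In `C[C:4]1=N[C:8]1(C)[N:3]=[C:5]=O` a three-membered ring is left, made of C8, C4 and the unlabelled nitrogen, and C8 carries the chain of N3, C5 and oxygen. To get there C5-C4 breaks and C8-C4 forms. At the saddle point the reacting atoms C8, N3, C5 and C4 make a ring of four atoms.

Now the reasoning from the structures alone. The forecaster reasoned that the reactant gives up its delocalization and that the product ring is costly to build, so that the step should cost energy. It reasoned that C4 must partly let go of C5 before it gets much bonding to C8, so the barrier should lie above the reaction energy. For a ring contraction that costs energy, the forecaster expected a late transition state that looks like the product. The breaking bond should then be stretched beyond a normal single bond. The forming bond should be close to a lengthened single bond, since the forecaster thought that the small ring would be nearly in place when the old bond gives way.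

On to the optimised geometry. As reference points I keep a C5-C4 distance of 1.55 Å at the reactant end of the path and a C8-C4 distance of 1.45 Å at the product end of the path. For the new bond the saddle point has a C8-C4 distance of 1.81 Å at the transition state. The forecast of 1.85 Å for C8-C4 was 0.04 Å too long, which counts as a hit. The old bond stands at a C5-C4 distance of 2.20 Å. On this second length, the forecast of 2.15 Å for C5-C4 was 0.05 Å too short, which counts as a hit. The saddle point carries a single imaginary frequency of 783i cm-1, and of the stretching of the two forming and breaking bonds in the imaginary mode, C5-C4 makes up 55%.

How far have the bonds come? A convention to fix beforehand: by bond order is meant the Wiberg bond order in the IAO basis, by charge the IAO charge, at B3LYP-D3(BJ)/def2-SVP. The calculation finds a C8-C4 bond order of 0.49 at the transition state and a C5-C4 bond order of 0.24. In terms of progress, C8-C4 has covered 50% of the way to its product bond order, and C5-C4 has covered 75% of the way to its product bond order. For the pair, the two forming and breaking bonds have made 62% of their change in bond order on average. The two bonds that only change order show a C5-N3 bond order of 1.58 and a C8-N3 bond order of 1.12. As to where the saddle point sits on the path, the blind forecast that the transition state would be late holds: the transition state is late.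

Energies come at the end. Convention for these notes: the level is M06-2X/def2-TZVP//B3LYP-D3(BJ)/def2-SVP in the gas phase and the energies are given in electronic energy, unless something else is named; a barrier is counted from the minimum at the reactant end of the path. The two ends of the path are separated by a reaction energy of 19.6 kcal/mol in electronic energy between the minima at the two ends of the path at M06-2X/def2-TZVP//B3LYP-D3(BJ)/def2-SVP in the gas phase. Two other functionals as a check: one has a 69.2 kcal/mol barrier in electronic energy above the minimum at the reactant end of the path at B3LYP-D3(BJ)/def2-SVP in the gas phase. The other has a 69.8 kcal/mol barrier in electronic energy above the minimum at the reactant end of the path at ωB97M-V/def2-TZVP//B3LYP-D3(BJ)/def2-SVP in the gas phase. The value to remember for this step is a 69.1 kcal/mol barrier in electronic energy above the minimum at the reactant end of the path at M06-2X/def2-TZVP//B3LYP-D3(BJ)/def2-SVP in the gas phase. The blind forecast of 52.0 kcal/mol for the barrier in electronic energy above the minimum at the reactant end of the path at M06-2X/def2-TZVP//B3LYP-D3(BJ)/def2-SVP in the gas phase was 17.1 kcal/mol too low.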